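`CO[CH:3]=[C:8]=O.C1[CH:7]=[CH:6]1`

The bonds to be made and broken run between C3, C8, C6 and C7, and the place to start is the drawing: `CO[CH:3]=[C:8]=O.C1[CH:7]=[CH:6]1>>CO[C@H:3]1[C:8](=O)[C@@H:7]2C[C@H:6]12`. The step drawn here, read from left to right, is a [2+2] cycloaddition of a ketene with an alkene to a cyclobutanone. On the left stand two small molecules. One is methoxyketene: C3 carries a methoxy group and one hydrogen and is double-bonded to C8, which is also double-bonded to the ketene oxygen. The other is cyclopropene, a three-membered ring made of a methylene carbon and the two alkene carbons C6 and C7, each with one hydrogen. On the right stands a single molecule, a cyclobutanone fused along C7-C6 to a cyclopropane. Two bonds form: C3-C6 and C8-C7. C3-C8 drops to a single bond, and C7-C6 drops to a single bond. In the product, C8 is the ketone carbon, flanked by C3 and C7. C3, C6 and C7 are drawn as stereocentres. One set of geometries, optimised at B3LYP-D3(BJ)/def2-SVP, serves both levels; all energies are electronic energies in the gas phase; each reaction energy is taken between the separate, relaxed molecules of the two sides. This step's reaction energy reads -58.5 kcal/mol at B3LYP/def2-SVP and -63.5 kcal/mol at B3LYP-D3(BJ)/def2-SVP: the reaction energy shifts by -5.0 kcal/mol. Within the class, over 85 counted steps, shifts run from -7.5 kcal/mol to -5.0 kcal/mol in eight cases of ten, with a median of -6.2 kcal/mol; this step, one of those counted, lies at the upper end of that span. As to a further step of the class, the class's rule gives that step's reaction energy at B3LYP-D3(BJ)/def2-SVP as the one at B3LYP/def2-SVP less 6.2 kcal/mol, give or take 1.3 kcal/mol, as far as that span reaches from the median; it is the shift's spread that the margin measures: how near either level comes to the true value is another matter. Worked on this step, -58.5 kcal/mol less 6.2 kcal/mol makes -64.7 kcal/mol; the calculation at B3LYP-D3(BJ)/def2-SVP has -63.5 kcal/mol, a gap of 1.2 kcal/mol, inside the margin.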